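A phenyl group at one end of a three-carbon chain and a silyl group at the other mark out the reaction `c1ccc(/[CH:1]=[CH:6]\[CH2:3][SiH3:7])cc1>>c1ccc([C@H:1]([SiH3:7])[CH:6]=[CH2:3])cc1`. The step drawn here, read from left to right, is a 1,3-silyl shift of an allylsilane. In the reactant `[SiH3:7][CH2:3]/[CH:6]=[CH:1]\c1ccccc1`, the chain runs C1, C6, C3. C1 carries the phenyl group and one hydrogen, and C6 carries one hydrogen. The double bond joins C1 to C6 and is drawn in the Z configuration, with the phenyl group and C3 on the same side. C3 is a methylene carbon, joined by single bonds to C6 and to the silicon atom Si7. Si7 carries three hydrogens and no other substituent. No atom bears a formal charge, and silicon is the one atom in the molecule besides carbon and hydrogen. Si7 is bonded to C3 on the left of the arrow and to C1 on the right. C6, the middle carbon, stays bonded to both C1 and C3, and every hydrogen stays on its carbon or on silicon. The Si7-C3 bond breaks and the Si7-C1 bond forms. C3-C6 rises to a double bond, and C6-C1 drops to a single bond. In the product `[CH2:3]=[CH:6][C@@H:1]([SiH3:7])c1ccccc1`, C1 bears four different substituents: hydrogen, the phenyl group, the silyl group and a vinyl group made up of C6 and C3. C1 is thus a stereocentre, and C3 is now a methylene end with two hydrogens. B3LYP-D3(BJ)/def2-SVP, gas phase, for energies, geometries and harmonic frequencies alike; in this class one molecule passes through the saddle point, and both barriers count from the reactant at its lowest located minimum. The energy that vibrations keep at absolute zero, the zero-point energy, differs between starting point and saddle point: that difference is added. This reaction's barrier: 48.6 kcal/mol in electronic energy, 47.4 kcal/mol with zero-point energy; the correction is -1.2 kcal/mol. 145 reactions of the class are counted: their median correction is -1.1 kcal/mol, and four of five run from -1.3 kcal/mol to -0.9 kcal/mol. Among these reactions a correction of -1.1 kcal/mol brought the electronic barrier to the one with zero-point energy, within a margin of 0.2 kcal/mol, in at least four cases in five. Here: 47.5 kcal/mol with the median correction, 47.4 kcal/mol by the calculation: 0.1 kcal/mol apart, inside the margin.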